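What the forecaster could see was limited to the two drawn molecules, the list of bonds that change, and the method to be used; no energy, no geometry and no orbital level of the calculation was available to it. The structures themselves say the following. Partner A is `[CH:9]#[N+:5][NH-:4]`, which bears N4, N5 and C9, and partner B is `[CH2:1]=[C:3](C)[N+](=O)[O-]`, which bears C1 and C3. In partner A a terminal carbon, C9, is joined through the central nitrogen N5 to the terminal nitrogen N4, which carries the formal negative charge. In partner B the methylene carbon C1 is doubly bonded to C3, and C3 carries both the methyl group and the nitro group. Two new bonds are needed to reach the product `C[C@:3]1([N+](=O)[O-])[CH2:1][CH:9]=[N:5][NH:4]1`: C9-C1 forms and N4-C3 forms. The product as drawn contains a ring of five atoms.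

From this starting point the forecaster reasoned that donation from partner A into the empty orbital of partner B would be the main interaction. It reasoned that this donation would be concentrated on the pair C9 and C1, because the nitro group should place the largest share of that orbital on the unsubstituted end. The carbon-carbon contact was therefore expected to be the shorter of the two at the saddle point. The forecaster thought that C3 would be the less inviting site, since it bears both substituents, and that the nitrogen-carbon contact should remain considerably longer. As to the position of the saddle point, the forecaster argued that two sigma bonds would be bought at the price of two pi bonds, so that much energy should be released. It reasoned that this release and a small frontier gap should put the transition state early. For the same reasons a low barrier was expected for so well matched a pair.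

The optimised saddle point, in which the reacting atoms form a ring of five atoms, has a single imaginary frequency of 369i cm-1. Its geometry can be taken one contact at a time. For the carbon-carbon contact the structure shows a C9-C1 distance of 2.22 Å at the transition state, and the forecast of 2.15 Å for C9-C1 was 0.07 Å too short, which counts as a hit. The other contact comes out as an N4-C3 distance of 2.53 Å. The forecast of 2.50 Å for N4-C3 was 0.03 Å too short, which counts as a hit.

How far the bonding has come is a separate question from the distances, and it requires a convention: charges are IAO charges and bond orders are Wiberg bond orders in the IAO basis, at B3LYP-D3(BJ)/def2-SVP. By that measure C9-C1 has covered 29% of the way to its product bond order at the transition state, while N4-C3 has covered 15% of the way to its product bond order. Averaged over the pair, the two forming bonds have made 22% of their change in bond order on average. On the position along the path, the blind forecast that the transition state would be early holds: the saddle point is early. The frontier levels of the separate partners belong to the same discussion, and here the gap from the HOMO of partner B to the LUMO of partner A at B3LYP-D3(BJ)/def2-SVP, 7.4 eV, is larger than the gap from the HOMO of partner A to the LUMO of partner B at B3LYP-D3(BJ)/def2-SVP, 4.0 eV. At the saddle point itself partner A has given up 0.13 e of charge at the transition state.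

The energies remain. Their convention is stated once: barriers are counted from the separated molecules; unless something else is named they are given in electronic energy, in the gas phase, at ωB97M-V/def2-TZVP//B3LYP-D3(BJ)/def2-SVP. The products lie at a reaction energy in electronic energy between the separate, relaxed molecules of the two sides at ωB97M-V/def2-TZVP//B3LYP-D3(BJ)/def2-SVP in the gas phase that comes to -73.6 kcal/mol. At the level of the geometry optimisation the climb is a barrier of -1.0 kcal/mol in electronic energy above the separated molecules at B3LYP-D3(BJ)/def2-SVP in the gas phase. The calculation with the refined single-point energy yields a barrier of 3.0 kcal/mol in electronic energy above the separated molecules at ωB97M-V/def2-TZVP//B3LYP-D3(BJ)/def2-SVP in the gas phase. Concerning this last quantity, the blind forecast of 9.0 kcal/mol for the barrier in electronic energy above the separated molecules at ωB97M-V/def2-TZVP//B3LYP-D3(BJ)/def2-SVP in the gas phase was 6.0 kcal/mol too high.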